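`C=CC[N+:8](=[CH2:6])[O-:3].C[C:5]#[CH:7]>>C=CC[N:8]1[CH2:6][C:5](C)=[CH:7][O:3]1`

`C=CC[N+:8](=[CH2:6])[O-:3].CO[C:5]#[CH:7]>>C=CC[N:8]1[CH2:6][C:5](OC)=[CH:7][O:3]1`

The pair shown is made of two reactions of a single class: from left to right as drawn, a 1,3-dipolar cycloaddition of a nitrone to an alkyne each time.

The single change between the two structures is the group on C5: the methyl member has a methyl group there, the methoxy member a methoxy group, bonded to C5 through its oxygen. The left-hand side of each reaction holds two separate molecules. One is the same nitrone in both members, with C6 as a methylene end double-bonded to N8, a positive charge on N8 and a negative charge on O3; N8 also carries an allyl chain. The other is the alkyne, whose triple bond joins C5 to C7, and C7 carries a hydrogen. The right-hand side holds one molecule, a five-membered ring of N8, C6, C5, C7 and O3 with no formal charges. Two bonds are new on that side: C6-C5 forms and O3-C7 forms. C6-N8 drops to a single bond. C5-C7 is a double bond on the right-hand side. The changed group stands on C5 on both sides, so it sits directly on an atom whose bonds change: on the alkyne carbon at the left, on the ring carbon bonded to C6 at the right.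

A difference of 1.0 kcal/mol or less is too close to call; above that, the lower reaction energy is the more negative or less positive one; neither the kind of energy nor the medium changes: each number is an electronic reaction energy in the gas phase; at neither level is a structure relaxed again: reactants and products stand as optimised at B3LYP-D3(BJ)/def2-SVP; right-hand side less left-hand side, taken between the separate, relaxed molecules of the two sides: that is either member's reaction energy.

The methyl member's reaction energy at B3LYP-D3(BJ)/def2-SVP amounts to -49.0 kcal/mol, the methoxy member's to -54.6 kcal/mol; the two differ by 5.6 kcal/mol, with the methoxy member the lower.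

The reaction energies at B3LYP-D3(BJ)/def2-TZVP are -41.6 kcal/mol (the methyl member) and -47.3 kcal/mol (the methoxy member); the difference comes to 5.7 kcal/mol, and the lower value belongs to the methoxy member.

The difference, the methoxy member's reaction energy less the methyl member's, is itself a reaction energy: that of a formal exchange, the methoxy member's reaction run forwards and the methyl member's run backwards.

The methyl member's reaction energy shifts by +7.4 kcal/mol between B3LYP-D3(BJ)/def2-SVP and B3LYP-D3(BJ)/def2-TZVP; the methoxy member's shifts by +7.3 kcal/mol: the difference goes from -5.6 kcal/mol to -5.7 kcal/mol, a change of 0.1 kcal/mol.

Within the class (301 counted pairs from 307 reactions), by size, reaction energies shift by 7.6 kcal/mol in the median and differences change by 0.6 kcal/mol; eight in ten differences change by no more than 1.0 kcal/mol; of 193 pairs with a lower member at B3LYP-D3(BJ)/def2-SVP, that member is still the lower at B3LYP-D3(BJ)/def2-TZVP in 177, the other one in none, and the call is too close in 16; that count includes this pair.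

If the pair is a new one of this class, carry the difference at B3LYP-D3(BJ)/def2-SVP over unchanged; eight times out of ten the difference at B3LYP-D3(BJ)/def2-TZVP lies within 1.0 kcal/mol of that; the lower member stays the lower in 177 of 193 pairs that can be ranked; the 0.6 kcal/mol of a difference compares with 7.6 kcal/mol for a reaction energy on its own: at least double; the counts compare one setting with the other and give no verdict on either level.

In this pair the difference changes by 0.1 kcal/mol, within the rule's 1.0 kcal/mol; at B3LYP-D3(BJ)/def2-SVP as at B3LYP-D3(BJ)/def2-TZVP, the lower reaction energy belongs to the methoxy member.

How often such an estimate holds was counted on some computed cases of the class; for further cases it may hold less often.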